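You asked how high the barrier is on each path, to the cis lactone and to the trans lactone, when this ketene meets this aldehyde. Let us take it slowly.

Start with what the drawings show. In `O=[C:8]=[CH:5]F` the carbon C5 carries a fluorine and a hydrogen, and its neighbour C8 carries only the ketene oxygen. In `N#Cc1cccc([CH:4]=[O:2])c1` the carbon C4 carries a hydrogen and an aryl ring, and O2 is its carbonyl oxygen. That aryl ring bears a cyano group meta to C4. The atoms that react are C5 and C8 on one side, C4 and O2 on the other. Two bonds must form, C5-C4 and C8-O2. C5-C8 drops to a single bond, and so does C4-O2. The product has a four-membered ring, a lactone, with the fluorine and the aryl ring on neighbouring ring carbons.

Where, then, is the fork? Both paths make exactly these bonds, and they go by their names. The cis lactone path leads to `N#Cc1cccc([C@@H:4]2[O:2][C:8](=O)[C@@H:5]2F)c1`. The trans lactone path leads to `N#Cc1cccc([C@H:4]2[O:2][C:8](=O)[C@@H:5]2F)c1`. The two drawings differ only in the configuration at C4.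

Before any number, consider what a forecaster expected from the structures alone. The forecaster reasoned that both paths would share their electronics entirely. It thought that only the geometry of approach would tell them apart. The approach to the cis lactone was expected to keep the lone pairs of fluorine away from the negative charge developing on the ketene oxygen. That approach should also let the fluorine sit near the aryl ring at no real cost. In the forecaster's view the trans approach would bring a less favourable alignment of orbitals and dipoles. The forecaster expected that the cis lactone path would have the lower barrier, and that a definite gap would separate the two.

For the energies that come next, note that unless something else is named, an energy here is an electronic energy at ωB97M-V/def2-TZVP on geometries from B3LYP-D3(BJ)/def2-SVP in the gas phase, and a barrier is counted from the separated molecules. The blind forecast that the cis lactone path would have the lower barrier does not hold: the barrier in electronic energy above the separated molecules at ωB97M-V/def2-TZVP//B3LYP-D3(BJ)/def2-SVP in the gas phase on the cis lactone path, 13.1 kcal/mol, is higher than that on the trans lactone path, 11.7 kcal/mol. On the size of the gap, the blind forecast of 1.6 kcal/mol for the gap by which the cis lactone path would lie below the other, both barriers taken in electronic energy above the separated molecules at ωB97M-V/def2-TZVP//B3LYP-D3(BJ)/def2-SVP in the gas phase, came out 3.0 kcal/mol too large. The product end of both paths comes next, and the reaction energy in electronic energy between the separate, relaxed molecules of the two sides at ωB97M-V/def2-TZVP//B3LYP-D3(BJ)/def2-SVP in the gas phase on the cis lactone path, -41.3 kcal/mol, and that on the trans lactone path, -41.6 kcal/mol, are about the same.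

Now walk each path up to its transition state. The bond orders are of Wiberg's kind, in the IAO basis, at B3LYP-D3(BJ)/def2-SVP. Take the cis side first. The optimised structure has 2.46 Å for C5-C4 and 1.79 Å for C8-O2 at the transition state of the cis lactone path. On average the two forming bonds stand at 31% of their change in bond order. Then the trans side. Its saddle point has 2.57 Å for C5-C4 and 1.76 Å for C8-O2 at the transition state of the trans lactone path. On average the two forming bonds stand at 30% of their change in bond order.

Put as a single gap, the barrier in electronic energy above the separated molecules at ωB97M-V/def2-TZVP//B3LYP-D3(BJ)/def2-SVP in the gas phase of the trans lactone path lies 1.4 kcal/mol below that of the cis lactone path. The trans lactone path is favoured over the cis lactone path, of the paths computed. A second reading comes from the energies of the geometry optimisation itself, and there the barrier in electronic energy above the separated molecules at B3LYP-D3(BJ)/def2-SVP in the gas phase on the trans lactone path, 6.3 kcal/mol, is lower than that on the cis lactone path, 7.9 kcal/mol.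

What sets the two saddle points apart? Begin with their place along the path: the transition state is early in both paths. Then ask how far the bonds have come, and the mean share of their change in bond order that the two forming bonds have made at the transition state of the cis lactone path, 31%, and that at the transition state of the trans lactone path, 30%, are about the same. Turning to synchronicity, the synchronicity at the transition state of the trans lactone path, 0.63, is smaller than that at the transition state of the cis lactone path, 0.70. One length remains to compare. C5-C4 at the transition state of the cis lactone path, 2.46 Å, is shorter than that bond at the transition state of the trans lactone path, 2.57 Å.

And the C5-C4 distance at the transition state, does it go along with the barrier?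

In this pair the lower barrier in electronic energy above the separated molecules at ωB97M-V/def2-TZVP//B3LYP-D3(BJ)/def2-SVP in the gas phase goes with the longer C5-C4 distance at the transition state.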